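`c1ccc([N+:5](=[CH2:8])[O-:2])cc1.C/[CH:6]=[CH:7]\C(F)(F)F`

How does this nitrone close a ring onto the alkene, and how high is the climb on the way there?

Let's begin with the ring of five atoms in which the bonds change: O2, N5, C8, C6 and C7. Keep those labels in view, as the whole answer is told through them. The step as drawn is `c1ccc([N+:5](=[CH2:8])[O-:2])cc1.C/[CH:6]=[CH:7]\C(F)(F)F>>C[C@@H:6]1[CH2:8][N:5](c2ccccc2)[O:2][C@@H:7]1C(F)(F)F`. The step drawn here, read from left to right, is a 1,3-dipolar cycloaddition of a nitrone to an alkene.

Take the left side slowly. In `[CH2:8]=[N+:5]([O-:2])c1ccccc1`, N5 carries the phenyl ring and a formal positive charge. O2 sits on N5 with a formal negative charge, and C8 is a methylene end joined to N5 by a double bond. In `C/[CH:6]=[CH:7]\C(F)(F)F`, C6 bears the methyl group, C7 bears the trifluoromethyl group, and a double bond joins the two.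

Now walk around the ring on the right side of the arrow: from O2 to N5, from N5 to C8, from C8 to C6, from C6 to C7, and from C7 back to O2. C8-C6 and O2-C7 are the two bonds that form. C8-N5 drops to a single bond, and C6-C7 drops to a single bond. The calculation follows the endo arrangement, with the methyl group as the reference group on the alkene.

So the structures tell us which bonds change, and they leave the path itself open. Two conventions will help us follow it. What follows is electronic energy at B3LYP-D3(BJ)/def2-SVP in the gas phase, with each barrier counted from the complex of the two partners, wherever nothing else is named. The bond orders are of Wiberg's kind, in the IAO basis. Along the path the bonds change in one stage.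

Where along the path does the transition state lie? The transition state lies at 45% of the stretch of the path in which the bonds change.

What do C8-C6 and O2-C7 look like at that point? Once 45% of the stretch of the path in which the bonds change lies behind, the electronic energy at B3LYP-D3(BJ)/def2-SVP in the gas phase has come to 10.0 kcal/mol above the complex of the two partners; C8-C6 measures 2.14 Å (bond order 0.40), O2-C7 measures 2.20 Å (0.29).

And how high is the climb you asked about? The path has a barrier that comes to 10.0 kcal/mol above the complex of the two partners, in electronic energy at B3LYP-D3(BJ)/def2-SVP in the gas phase. Beside it stands a barrier that comes to 14.9 kcal/mol above the complex of the two partners, in electronic energy at ωB97M-V/def2-TZVP//B3LYP-D3(BJ)/def2-SVP in the gas phase.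

Is this transition state early or late? Early or late is judged here by the bond orders: on average the two forming bonds have come 35% of their way at the transition state (early under 40%, late over 60%), which makes it early; the place on the way, in per cent of the stretch, is a second measure.

Now take C8-C6 and O2-C7 once more, at a point on the other side of the barrier: once 97% of the stretch of the path in which the bonds change lies behind, the electronic energy at B3LYP-D3(BJ)/def2-SVP in the gas phase has come to 18.5 kcal/mol below the complex of the two partners; C8-C6 measures 1.58 Å (bond order 0.95), O2-C7 measures 1.62 Å (0.84). The point at 97% of that stretch is not the path's end: its energy stands 9.8 kcal/mol above the minimum at the product end of the path. The step comes with a -28.3 kcal/mol reaction energy between the minima at the two ends of the path, in electronic energy at B3LYP-D3(BJ)/def2-SVP in the gas phase.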